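In `CC(C)C[C:2]#[N+:1][N-:3][CH:9]=[CH2:6]>>CC(C)C[C:2]1=[N:1][N:3]=[CH:9][CH2:6]1`, C2 carries an isobutyl group through that group's methylene carbon and is triply bonded to N1, while the other end of the chain is C6, a terminal methylene group doubly bonded to C9, which bears one hydrogen. The step drawn here, read from left to right, is a 1,5-electrocyclisation of an N-vinyl nitrile imine. The reactant `[CH2:6]=[CH:9][N-:3][N+:1]#[C:2]CC(C)C` is an open chain with a formal positive charge on N1 and a formal negative charge on N3, and N3 links N1 to the vinyl group. The product `CC(C)C[C:2]1=[N:1][N:3]=[CH:9][CH2:6]1` is a neutral five-membered ring with two adjacent nitrogen atoms. C2-C6 forms and closes that ring, with C6 as a methylene member between C2 and C9; no pair of atoms loses its link. C9-C6 drops to a single bond, N3-C9 rises to a double bond, and C2-N1, triple in the reactant, is double in the product. Only the level of the energy changes: the geometries are those of B3LYP-D3(BJ)/def2-SVP; all energies are electronic energies in the gas phase; each reaction energy is taken between the reactant and the product, each at its lowest located minimum. For this step the calculation gives a reaction energy of -35.2 kcal/mol at B3LYP/def2-SVP and of -36.6 kcal/mol at B3LYP-D3(BJ)/def2-SVP; that is a shift of -1.4 kcal/mol. In this class, with 133 steps counted, the same change of level shifts the reaction energy by -1.5 kcal/mol in the median, by -2.1 kcal/mol to -0.7 kcal/mol in eight of ten; this step, one of those counted, lies inside that span. For a further step in this class, take 1.5 kcal/mol off its reaction energy at B3LYP/def2-SVP to estimate the one at B3LYP-D3(BJ)/def2-SVP, with a margin of 0.8 kcal/mol (how far the span above reaches from its median); the margin tells how well the one level can stand in for the other in this class, not how accurate either is. Applied to this step, the rule turns -35.2 kcal/mol into -36.7 kcal/mol (less 1.5 kcal/mol); the calculation at B3LYP-D3(BJ)/def2-SVP has -36.6 kcal/mol, 0.1 kcal/mol away, inside the margin. B3LYP-D3(BJ)/def2-SVP puts this step's reaction energy too high: on the same geometries ωB97M-V/def2-TZVP gives -48.0 kcal/mol.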